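In `CCC[C:1]#[N+:2][S-:9].c1cc([CH:5]=[CH2:3])co1>>CCC[C:1]1=[N:2][S:9][CH2:3][C@@H:5]1c1ccoc1`, which bonds have to be made and which have to give something up? C1-C5 and S9-C3 are the two new bonds. Nothing is broken outright, as drawn: C1-N2 goes from a triple bond to a double bond, and C5-C3 drops to a single bond. As drawn, from left to right, this step is a 1,3-dipolar cycloaddition of a nitrile sulfide to an alkene.

Reading the left side, C1 carries the propyl chain and is triply bonded to N2, and N2 holds S9. N2 bears the formal plus charge and S9 the formal minus. In the alkene, C3 is the methylene end and C5 carries the furan ring. On the right side, C1, N2, S9, C3 and C5 make up a five-membered ring, the formal charges are gone, the propyl chain stays on C1 and the furan ring stays on C5.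

Before planning around this step, I want three answers. How high is the barrier to joining these two molecules? What is the energy balance of the step? How far do those numbers differ from one level to another?

The saddle point and the minima on both sides were optimised at B3LYP-D3(BJ)/def2-SVP, and each other level here is a single point on those structures. For the numbers that come next, the level is B3LYP-D3(BJ)/def2-SVP in the gas phase and the energies are given in electronic energy, unless something else is named; a barrier is counted from the separated molecules. The calculation starts with a barrier in electronic energy above the separated molecules at B3LYP-D3(BJ)/def2-SVP in the gas phase that comes to 2.3 kcal/mol. For the whole step, it has a -41.4 kcal/mol reaction energy in electronic energy between the separate, relaxed molecules of the two sides at B3LYP-D3(BJ)/def2-SVP in the gas phase.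

Next, the step shows a barrier in electronic energy above the separated molecules at B3LYP/6-31G(d)//B3LYP-D3(BJ)/def2-SVP in the gas phase that comes to 14.3 kcal/mol. Set against B3LYP-D3(BJ)/def2-SVP, B3LYP/6-31G(d)//B3LYP-D3(BJ)/def2-SVP raises the barrier, counted from the separated molecules, by 12.0 kcal/mol, both in electronic energy in the gas phase. The energy balance of the step is then a -31.8 kcal/mol reaction energy in electronic energy between the separate, relaxed molecules of the two sides at B3LYP/6-31G(d)//B3LYP-D3(BJ)/def2-SVP in the gas phase.

Last of all, the step comes out with a barrier in electronic energy above the separated molecules at ωB97M-V/def2-TZVP//B3LYP-D3(BJ)/def2-SVP in the gas phase that comes to 6.9 kcal/mol, and its energy balance is a -48.8 kcal/mol reaction energy in electronic energy between the separate, relaxed molecules of the two sides at ωB97M-V/def2-TZVP//B3LYP-D3(BJ)/def2-SVP in the gas phase. Set against B3LYP-D3(BJ)/def2-SVP, ωB97M-V/def2-TZVP//B3LYP-D3(BJ)/def2-SVP raises the barrier, counted from the separated molecules, by 4.5 kcal/mol, both in electronic energy in the gas phase.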